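What has to happen to the bonds in `NC(=O)[C@@H:8]1[CH:5]=[CH:3][CH2:9]1>>NC(=O)/[CH:8]=[CH:5]/[CH:3]=[CH2:9]`, and how high is the barrier for it?

Start with the one bond that has to be broken: C8-C9. No new bond has to be made between atoms that were apart: every other change sits on a bond already there. C8-C5 rises to a double bond, C3-C9 rises to a double bond, and C5-C3 drops to a single bond.

Let us read that off the drawing, atom by atom. On the left stands `NC(=O)[C@@H:8]1[CH:5]=[CH:3][CH2:9]1`, a cyclobutene with a carboxamide group on one ring carbon. The ring has four members and one double bond. C8 carries the carboxamide group and one hydrogen, and it is a stereocentre as drawn. Its ring neighbours are C5 and C9. C5 and C3 are the two carbons of the double bond, each with one hydrogen. C9 is the methylene carbon between C3 and C8.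

Now let C8-C9 break. What remains is an open chain of four carbons in the order C8, C5, C3, C9. Count the valences: C8 and C9 are each one bond short, and the double bond between C5 and C3 is the one place to find those bonds. Shifting it gives the product `[CH2:9]=[CH:3]/[CH:5]=[CH:8]/C(N)=O`, with double bonds at C8-C5 and C3-C9 and a single bond at C5-C3. In that product C9 is a methylene end, C8 carries the carboxamide group and one hydrogen, and the stereocentre at C8 is gone. As drawn, the carboxamide group and C3 stand trans across the C8-C5 double bond. None of the bonds of the carboxamide group is among those that change. All four changes belong to the same step, with one saddle point between the two ends of the path.

Now for the height of that saddle point. Energies are electronic, at B3LYP-D3(BJ)/def2-SVP; the barrier is counted from the minimum at the reactant end of the path; each number in a solvent rests on single points at the gas-phase geometries and is set against the gas phase; 0.5 kcal/mol or less counts as about the same. The calculation gives this ring opening a barrier of 30.4 kcal/mol in the gas phase. In the transition state of this step, the carbonyl group of the carboxamide is s-cis to the forming C8-C5 double bond. Acetonitrile leaves the barrier unchanged to the tenth of a kcal/mol in the conductor-like model and raises it by 0.6 kcal/mol in SMD: the first counts as about the same as in the gas phase. Toluene leaves the barrier unchanged to the tenth of a kcal/mol in the conductor-like model and raises it by 0.6 kcal/mol in SMD: the first counts as about the same as in the gas phase. Acetonitrile and toluene leave the barrier about where the other does, 0.0 kcal/mol apart, both in the conductor-like model. Charges are IAO charges. The labelled atoms are C8, the carbon bearing the carboxamide group, C5 and C3, the two carbons of the drawn double bond, and C9, the methylene carbon; the bonds that change at them are C8-C9, C8-C5, C3-C9 and C5-C3. Signs aside, the labelled atoms bear about as much charge at the transition state as at the reactant end of the path. Take 100 steps computed alike whose labelled atoms bear about as much charge, signs aside, at the transition state: acetonitrile in the conductor-like model lowers the barrier in 51 of them, leaves it about the same in 33 and raises it in 16; this step is among the 33 with about the same barrier; in SMD acetonitrile raises this step's barrier.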